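Both paths start from the same two molecules, `FC(F)(F)[C:1]#[N+:5][O-:9]` and `O=[N+]([O-])/[CH:2]=[CH:3]/C(F)(F)F`. One is a linear three-atom unit, C1, N5 and O9, with a trifluoromethyl group on C1 and formal charges on N5 and O9. The other is an alkene, C2 and C3, with a nitro group on C2 and a trifluoromethyl group on C3. In both paths the ends of the three-atom unit, C1 and O9, each bond to one alkene carbon, and a five-membered ring with one nitrogen and one oxygen results. In both, the reacting atoms form a ring of five atoms at the transition state. In the drawn structures the triple bond C1-N5 becomes a double bond, and the alkene double bond drops to a single bond.

The fork lies in which way round the alkene meets the three-atom unit. On the nitro-bearing carbon at carbon path, C1-C2 forms and O9-C3 forms, giving `O=[N+]([O-])[C@@H:2]1[C:1](C(F)(F)F)=[N:5][O:9][C@H:3]1C(F)(F)F`, where the nitro group stands next to the ring carbon C1. On the nitro-bearing carbon at oxygen path, C1-C3 forms and O9-C2 forms, giving `O=[N+]([O-])[C@H]1ON=C(C(F)(F)F)[C@@H]1C(F)(F)F`, where the nitro group stands next to the ring oxygen. The full equation for the former reads `FC(F)(F)[C:1]#[N+:5][O-:9].O=[N+]([O-])/[CH:2]=[CH:3]/C(F)(F)F>>O=[N+]([O-])[C@@H:2]1[C:1](C(F)(F)F)=[N:5][O:9][C@H:3]1C(F)(F)F`.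

Three questions are open. How close have the partners come at each saddle point? How evenly do the two new bonds develop in each? How high is each barrier?

Take the geometry to begin with. The optimised saddle point has 2.20 Å for C1-C2 and 2.28 Å for O9-C3 at the transition state of the nitro-bearing carbon at carbon path. With the alkene turned round, the calculation finds 2.16 Å for C1-C3 and 2.34 Å for O9-C2 at the transition state of the nitro-bearing carbon at oxygen path.

Distances alone do not tell how much bonding there is, and carbon-carbon and carbon-oxygen contacts are not read on one scale. Bond orders help here: bond orders are Wiberg bond orders in the IAO basis, at B3LYP-D3(BJ)/def2-SVP. As for the share of the change already made, the mean share of their change in bond order that the two forming bonds have made at the transition state of the nitro-bearing carbon at carbon path, 27%, and that at the transition state of the nitro-bearing carbon at oxygen path, 27%, are about the same. On the position along the path, the transition state is early in both paths. How evenly do the changing bonds move? On that count, the synchronicity at the transition state of the nitro-bearing carbon at carbon path, 0.93, is larger than that at the transition state of the nitro-bearing carbon at oxygen path, 0.80.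

Now the energies, with the convention stated once: unless something else is named, an energy here is an electronic energy at ωB97M-V/def2-TZVP on geometries from B3LYP-D3(BJ)/def2-SVP in the gas phase, and a barrier is counted from the separated molecules. From the common zero of the two separated starting molecules, the barrier in electronic energy above the separated molecules at ωB97M-V/def2-TZVP//B3LYP-D3(BJ)/def2-SVP in the gas phase on the nitro-bearing carbon at carbon path, 10.9 kcal/mol, and that on the nitro-bearing carbon at oxygen path, 10.1 kcal/mol, are about the same. For the gap itself, the barrier in electronic energy above the separated molecules at ωB97M-V/def2-TZVP//B3LYP-D3(BJ)/def2-SVP in the gas phase of the nitro-bearing carbon at oxygen path and that of the nitro-bearing carbon at carbon path lie 0.8 kcal/mol apart, which counts as about the same.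

What about the two ring products? In the calculation, the reaction energy in electronic energy between the separate, relaxed molecules of the two sides at ωB97M-V/def2-TZVP//B3LYP-D3(BJ)/def2-SVP in the gas phase on the nitro-bearing carbon at carbon path, -52.7 kcal/mol, is higher than that on the nitro-bearing carbon at oxygen path, -54.2 kcal/mol.

A chemist planning around this reaction wants to know how the comparison looks with the method used for the geometries as well. There, the barrier in electronic energy above the separated molecules at B3LYP-D3(BJ)/def2-SVP in the gas phase on the nitro-bearing carbon at oxygen path, 5.0 kcal/mol, is lower than that on the nitro-bearing carbon at carbon path, 6.4 kcal/mol.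

Which of the two ring isomers does the calculation point to? On the barriers, the nitro-bearing carbon at oxygen path and the nitro-bearing carbon at carbon path lie too close to name a winner.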